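Look at what sits on the reacting atoms in `[CH:4]#[N+:8][NH-:6].Brc1ccc([C:9]#[CH:2])cc1>>Brc1ccc(-[c:9]2[nH:6][n:8][cH:4][cH:2]2)cc1`. On the left, C4 carries one hydrogen and is bound to N8, which has the formal positive charge. N6, at the other end of that chain, carries a hydrogen and the formal negative charge. On the alkyne, C2 carries a hydrogen, while C9 bears the bromophenyl ring. What has to happen? Two new bonds form, C4-C2 and N6-C9, and the five atoms close into a ring that keeps the aryl group on C9. As drawn, from left to right, this step is a 1,3-dipolar cycloaddition of a nitrile imine to an alkyne.

How hard should that be? The forecaster reasoned that this dipole would be very reactive and that the aryl group would activate the alkyne. The forecaster expected a barrier all the same, because both partners would have to bend to reach a bonding geometry. And what about the energy of the whole step? The forecaster reasoned that two pi bonds would be traded for two sigma bonds and that a high-energy dipole would be consumed. It expected a negative reaction energy, with the new pyrazole ring as the driving force.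

So how high is the climb? You need one convention before any figure: unless something else is named, barriers are counted from the separated molecules and given in electronic energy, in the gas phase, at ωB97M-V/def2-TZVP//B3LYP-D3(BJ)/def2-SVP. On that footing, the calculation gives an 8.6 kcal/mol barrier at ωB97M-V/def2-TZVP//B3LYP-D3(BJ)/def2-SVP in the gas phase, in electronic energy, above the separated molecules. The blind forecast of 9.0 kcal/mol for the barrier in electronic energy above the separated molecules at ωB97M-V/def2-TZVP//B3LYP-D3(BJ)/def2-SVP in the gas phase proved 0.4 kcal/mol too high, which counts as a hit.

Now keep the geometries and change the method. What do you get? The barrier in electronic energy above the separated molecules in the gas phase, always with the saddle point and the minima on both sides as optimised at B3LYP-D3(BJ)/def2-SVP, comes to 5.3 kcal/mol at B3LYP-D3(BJ)/def2-SVP, 4.1 kcal/mol at B3LYP-D3(BJ)/6-31G(d), 4.6 kcal/mol at PBE0-D3(BJ)/def2-SVP, 6.5 kcal/mol at PBE0-D3(BJ)/def2-TZVP and 8.6 kcal/mol at ωB97M-V/def2-TZVP. Start the comparison from the level that supplied the geometries: going from B3LYP-D3(BJ)/def2-SVP to B3LYP-D3(BJ)/6-31G(d)//B3LYP-D3(BJ)/def2-SVP, in electronic energy in the gas phase, lowers the barrier, counted from the separated molecules, by 1.2 kcal/mol. Next in the comparison, going from B3LYP-D3(BJ)/def2-SVP to PBE0-D3(BJ)/def2-SVP//B3LYP-D3(BJ)/def2-SVP, in electronic energy in the gas phase, moves the barrier, counted from the separated molecules, by 0.7 kcal/mol: the two values count as about the same. Finally, going from B3LYP-D3(BJ)/def2-SVP to PBE0-D3(BJ)/def2-TZVP//B3LYP-D3(BJ)/def2-SVP, in electronic energy in the gas phase, raises the barrier, counted from the separated molecules, by 1.2 kcal/mol.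

Where does the step lead you? The step has a reaction energy of -104.3 kcal/mol at B3LYP-D3(BJ)/def2-SVP in the gas phase, in electronic energy, between the minima at the two ends of the path. It also has a reaction energy of -107.1 kcal/mol at ωB97M-V/def2-TZVP//B3LYP-D3(BJ)/def2-SVP in the gas phase, in electronic energy, between the minima at the two ends of the path. The calculation adds a reaction energy of -111.3 kcal/mol at ωB97M-V/def2-TZVP//B3LYP-D3(BJ)/def2-SVP in the gas phase, in electronic energy, between the separate, relaxed molecules of the two sides. The blind forecast of -88.0 kcal/mol for the reaction energy in electronic energy between the separate, relaxed molecules of the two sides at ωB97M-V/def2-TZVP//B3LYP-D3(BJ)/def2-SVP in the gas phase proved 23.3 kcal/mol too high.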